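Student: When people quote "the barrier" for this step, which number do they mean?

Tutor: Begin with the bonds, labelled in the reaction as drawn: `C1CCC([C@@H:4]2[N:7]=[CH:6][CH2:9]2)C1>>C1CCC(/[CH:4]=[N:7]/[CH:6]=[CH2:9])C1`. C9-C4 breaks. C9-C6 rises to a double bond, N7-C4 rises to a double bond, and C6-N7 drops to a single bond. The four-membered ring of the reactant opens into a chain, and the cyclopentyl group stays on C4.

As drawn, from left to right, this step is a four-electron ring opening of a 1-azetine.

Your question really splits into several. How high is the saddle point between these two structures? In which kind of energy is that height counted? From which point does the count start?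

For a common footing, energies are given in electronic energy at ωB97M-V/def2-TZVP//B3LYP-D3(BJ)/def2-SVP in the gas phase, unless something else is named, and a barrier is counted from the reactant at its lowest located minimum. On that footing, the step has a 34.1 kcal/mol barrier in electronic energy above the reactant at its lowest located minimum at ωB97M-V/def2-TZVP//B3LYP-D3(BJ)/def2-SVP in the gas phase. This bare electronic figure is the one to begin from.

Now walk along the kinds of energy. Zero-point energy comes in next, and the step then has a 32.2 kcal/mol barrier in electronic energy with zero-point energy above the reactant at its lowest located minimum at ωB97M-V/def2-TZVP//B3LYP-D3(BJ)/def2-SVP in the gas phase. Going from electronic energy to electronic energy with zero-point energy at B3LYP-D3(BJ)/def2-SVP in the gas phase lowers the barrier, counted from the reactant at its lowest located minimum, by 1.9 kcal/mol.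

Enthalpy is the next kind, and there the calculation arrives at a 32.3 kcal/mol barrier in enthalpy above the reactant at its lowest located minimum at ωB97M-V/def2-TZVP//B3LYP-D3(BJ)/def2-SVP in the gas phase. Going from electronic energy to enthalpy at B3LYP-D3(BJ)/def2-SVP in the gas phase lowers the barrier, counted from the reactant at its lowest located minimum, by 1.8 kcal/mol.

The free energy of activation is the free energy of the saddle point minus that of the starting minimum, at a chosen temperature and standard state. With harmonic modes, the saddle point stands at a 31.8 kcal/mol barrier in free energy (harmonic, 1 atm) above the reactant at its lowest located minimum at ωB97M-V/def2-TZVP//B3LYP-D3(BJ)/def2-SVP in the gas phase. Going from electronic energy to free energy (harmonic, 1 atm) at B3LYP-D3(BJ)/def2-SVP in the gas phase lowers the barrier, counted from the reactant at its lowest located minimum, by 2.3 kcal/mol.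

Low modes can also be treated after Grimme, and that treatment brings a 32.1 kcal/mol barrier in free energy (low modes after Grimme, 1 atm) above the reactant at its lowest located minimum at ωB97M-V/def2-TZVP//B3LYP-D3(BJ)/def2-SVP in the gas phase.

The standard state is the last choice on this line. Once it is changed, the harmonic treatment carries a 31.8 kcal/mol barrier in free energy (harmonic, 1 M) above the reactant at its lowest located minimum at ωB97M-V/def2-TZVP//B3LYP-D3(BJ)/def2-SVP in the gas phase. The treatment after Grimme carries a 32.1 kcal/mol barrier in free energy (low modes after Grimme, 1 M) above the reactant at its lowest located minimum at ωB97M-V/def2-TZVP//B3LYP-D3(BJ)/def2-SVP in the gas phase.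

Now the starting point. Every figure so far started from the reactant at its lowest located minimum. The minimum at the reactant end of the path is a starting point of its own, and from there the step has a 32.7 kcal/mol barrier in electronic energy above the minimum at the reactant end of the path at ωB97M-V/def2-TZVP//B3LYP-D3(BJ)/def2-SVP in the gas phase.

Where does the step lead? The path ends at `C=C/N=C/C1CCCC1`. The step has a reaction energy of -6.3 kcal/mol in electronic energy between the minima at the two ends of the path at ωB97M-V/def2-TZVP//B3LYP-D3(BJ)/def2-SVP in the gas phase. The step also shows a reaction energy of -10.7 kcal/mol in electronic energy between the minima at the two ends of the path at B3LYP-D3(BJ)/def2-SVP in the gas phase.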